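Trust the drawing first, and nothing beyond it. The reactant `CO[C:6]1=[N:7][C@@H:5](c2ccc(OC)cc2)[CH2:2]1` has a four-membered ring of C2, C5, N7 and C6. C5 carries one hydrogen and a para-methoxyphenyl group. C6 carries a methoxy group and stands double-bonded to N7. C2 is a methylene carbon joined to C5 and C6. N7 carries no substituent and is the one ring atom that is no carbon.

The step as drawn is `COc1ccc([C@@H:5]2[N:7]=[C:6](OC)[CH2:2]2)cc1>>COc1ccc(/[CH:5]=[N:7]/[C:6](OC)=[CH2:2])cc1`. The step drawn here, read from left to right, is a four-electron ring opening of a 1-azetine.

Compare the two sides atom by atom. C2-C5 breaks. C6-N7 drops to a single bond. N7-C5 rises to a double bond, and C2-C6 rises to a double bond. The ring is gone on the right: an open chain runs through C5, N7, C6 and C2, with the methoxy group still on C6 and the aryl group still on C5. Check the bookkeeping: C2 and C5 each end up in a double bond, C2 to C6 and C5 to N7, and N7 keeps both of its neighbours. The drawing leaves open what this costs, where the top of the path lies and what C2-C5 looks like on the way. Those answers come from the calculation, on stated terms.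

What follows is electronic energy at B3LYP-D3(BJ)/def2-SVP in the gas phase wherever nothing else is named, with each barrier counted from the minimum at the reactant end of the path. The bond orders are of Wiberg's kind, in the IAO basis.

Take C2-C5 and ask the blunt question: how long is it on the climb, and what bond order does it keep? 26% into the stretch of the path in which the bonds change, the electronic energy at B3LYP-D3(BJ)/def2-SVP in the gas phase stands at 23.8 kcal/mol above the minimum at the reactant end of the path; C2-C5 is 2.00 Å long (bond order 0.73).

Where, then, does the transition state lie? The transition state comes at 41% of the stretch of the path in which the bonds change.

How high does it stand? The calculation gives a barrier in electronic energy above the minimum at the reactant end of the path at B3LYP-D3(BJ)/def2-SVP in the gas phase that comes to 27.2 kcal/mol. Beside that stands a barrier in electronic energy above the minimum at the reactant end of the path at ωB97M-V/def2-TZVP//B3LYP-D3(BJ)/def2-SVP in the gas phase that comes to 32.3 kcal/mol.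

Is that saddle point skewed toward either end of the path? Judged by how far the bond changes have come, the transition state is central.

Where does C2-C5 itself reach the midpoint of its change? C2-C5 reaches half of its change at 42% of the stretch of the path in which the bonds change. The path has a single stage.

The atoms to check once more are C2 and C5. What is left between them at the far edge of the stretch? 98% into the stretch of the path in which the bonds change, the electronic energy at B3LYP-D3(BJ)/def2-SVP in the gas phase stands at 10.9 kcal/mol above the minimum at the reactant end of the path; C2-C5 is 2.61 Å long (bond order 0.13). The point at 98% of that stretch is not the path's end: its energy stands 14.3 kcal/mol above the minimum at the product end of the path. The step has a reaction energy of -3.4 kcal/mol in electronic energy between the minima at the two ends of the path at B3LYP-D3(BJ)/def2-SVP in the gas phase. With the geometries unchanged, a better level, ωB97M-V/def2-TZVP, gives this step a reaction energy of +3.3 kcal/mol. In electronic energy the path therefore ends above its start, not below. A path's ends need not be the lowest conformers: between the lowest located minima of the two sides, ωB97M-V/def2-TZVP gives an electronic reaction energy of 0.0 kcal/mol.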